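Here is your reaction, `C=[C:8](C/[N:1]=[CH:4]/N)[N:7](C)C>>C=[C:8]1C[N:1]1[CH:4](N)[N:7](C)C`: on C8 sit the dimethylamino nitrogen N7 and a methylene end, and on C4 sits an amino group. The steps of one class all share one pattern of changing bonds between the same elements; in this step two carbon-nitrogen bonds form, a carbon-nitrogen bond breaks and a carbon-nitrogen double bond becomes a single bond; the members are steps that start from one molecule, taken from a public data set and computed anew. Membership goes by the changing bonds and by which of them share an atom, not by what else the molecule bears; the largest member has 10 non-hydrogen atoms.

What is the reactant? It is one open-chain molecule. C8 carries a double bond to its methylene end, and a second methylene group links C8 to N1. N1 is double-bonded to C4, and C4 bears one hydrogen beside its amino group. N7 carries two methyl groups and is bonded to C8.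

Which bonds change? You can read all four from the labels. N7-C8 breaks, N7-C4 forms as a new bond, C8-N1 forms as a new bond, and C4-N1 drops to a single bond. At the saddle point, N7, C4, N1 and C8 form a ring of four reacting atoms.

And what do you get? The product holds a new three-membered ring of C8, N1 and the linking methylene carbon. In that ring, C8 bears the methylene end by its double bond, and N1 bears C4. C4 now bears the amino group, the dimethylamino group and one hydrogen.

The two barriers told here count from the minimum at the reactant end of the path; in this class one molecule passes through the saddle point; all at B3LYP-D3(BJ)/def2-SVP in the gas phase, the geometries and harmonic frequencies too. To the electronic barrier is added the change in zero-point energy, the energy that a molecule's vibrations keep even at absolute zero. -1.3 kcal/mol: that is the correction of this step, whose barrier is 80.6 kcal/mol in electronic energy and 79.3 kcal/mol with zero-point energy. Among 97 steps of this class the correction runs from -3.4 kcal/mol to -1.0 kcal/mol in four cases of five, with -1.9 kcal/mol as its median; the step told here lies inside that range. For a further step of the class: its electronic barrier less 1.9 kcal/mol, margin 1.5 kcal/mol: enough in at least four of five counted steps. The rule's answer for this step is 78.7 kcal/mol, the calculated barrier 79.3 kcal/mol; they part by 0.6 kcal/mol: inside the margin.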